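Cyclobutyl member: `C[C@H:3]1[CH:4]=[C:5](C2CCC2)[CH2:9][S:6]1(=O)=O>>C/[CH:3]=[CH:4]/[C:5](C1CCC1)=[CH2:9].O=[S:6]=O`

Fluoro member: `C[C@@H:3]1[CH:4]=[C:5](F)[CH2:9][S:6]1(=O)=O>>C/[CH:3]=[CH:4]/[C:5](F)=[CH2:9].O=[S:6]=O`

As drawn, from left to right, either reaction is a cheletropic loss of sulfur dioxide from a 3-sulfolene to a diene.

Same in both: a five-membered ring made of S6, C3, C4, C5 and C9. S6 carries two oxygens, C3 carries a methyl group and a hydrogen, C4 carries one hydrogen, and C9 is a methylene between C5 and S6. The ring double bond is C4-C5.

The cyclobutyl member and the fluoro member break the same two bonds, C3-S6 and C9-S6. No new bond joins atoms that were apart. In the carbon chain, C3-C4 rises to a double bond, C5-C9 rises to a double bond, and C4-C5 drops to a single bond.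

The one group that differs sits on C5: a cyclobutyl ring, attached through one ring carbon, in the cyclobutyl member, and a fluorine atom in the fluoro member. C5 has no bond to S6 and keeps its neighbours C4 and C9. It stands next to C9, which loses its bond to S6.

Each member gives sulfur dioxide, which holds S6 and its two oxygens, and an open-chain diene. In the diene, C4-C5 links the two double bonds, the methyl group stays on C3, the member's group stays on C5, and C9 is a terminal methylene.

Both members' barriers are counted from the reactant at its lowest located minimum; at 1.0 kcal/mol or less a gap counts as too close to call; both media use one set of geometries, optimised in the gas phase; the kind of energy and the level stay the same throughout: electronic energy, at B3LYP-D3(BJ)/def2-SVP.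

For the cyclobutyl member the barrier in the gas phase is 19.7 kcal/mol, for the fluoro member it is 18.2 kcal/mol, a gap of 1.5 kcal/mol with the fluoro member as the lower.

In a conductor-like polarizable continuum model of acetonitrile one finds a barrier of 20.1 kcal/mol for the cyclobutyl member and of 18.0 kcal/mol for the fluoro member; the fluoro member's is the lower by 2.1 kcal/mol.

Set against the gas phase, the conductor-like model of acetonitrile moves the cyclobutyl member's barrier by +0.4 kcal/mol and the fluoro member's by -0.2 kcal/mol; the fluoro member's barrier less the cyclobutyl member's makes a gap of -1.5 kcal/mol before the change and of -2.1 kcal/mol after, a move of 0.6 kcal/mol.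

Taking the counted pairs of the class together, 397 pairs of 293 reactions, a single barrier moves by a median of 0.9 kcal/mol, the gap of a pair by a median of 0.7 kcal/mol, signs left aside; eight of ten gaps stay within 1.5 kcal/mol; among the 225 pairs with a called gap in the gas phase the order is the same in the conductor-like model of acetonitrile for 173, the other way round for 1 and too close to call for 51; this pair is among those counted.

With a further pair of the class in view, what the gap is in the gas phase serves as the estimate in the conductor-like model of acetonitrile, and eight of ten stay within 1.5 kcal/mol of that; the barriers themselves move somewhat further: 0.9 kcal/mol in the median against 0.7 kcal/mol, less than twice as far; these numbers are on the change of medium alone, not on how true the continuum model is.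

This pair's own move of the gap, 0.6 kcal/mol, lies within the 1.5 kcal/mol that covers eight cases of ten; the order of the two holds, with the fluoro member the lower in the gas phase as in the conductor-like model of acetonitrile.

How often such an estimate holds was counted on some computed cases of the class; for further cases it may hold less often.

Outside that comparison, on the same geometries, the more reliable ωB97M-V/def2-TZVP gives gas-phase barriers of 34.5 kcal/mol for the cyclobutyl member and 31.2 kcal/mol for the fluoro member.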